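`COc1cccc([C:3]#[N+:4][CH-:9][C:2](C)=[CH2:5])c1`

A meta-methoxyphenyl group sits on C3 and a methyl group on C2 in the step `COc1cccc([C:3]#[N+:4][CH-:9][C:2](C)=[CH2:5])c1>>COc1cccc([C:3]2=[N:4][CH:9]=[C:2](C)[CH2:5]2)c1`. The step drawn here, read from left to right, is a 1,5-electrocyclisation of a C-vinyl nitrile ylide. The molecule on the left is an open chain of five atoms, C3, N4, C9, C2 and C5, with the aryl group at one end of it and a methylene group, C5, at the other. It bears two formal charges: plus on N4, which is triply bonded to C3, and minus on C9, a carbon with one hydrogen. C2 is doubly bonded to C5 on this side. The molecule on the right is an isomer of it, an uncharged five-membered ring with one nitrogen and four carbons. One bond forms and none breaks. The new bond is C3-C5, between the two ends of the chain, and it closes the ring. Three further bonds differ in drawn order between the two sides. C3-N4, triple on the left, is double on the right, and C3 is an imine carbon there. C2-C5 drops to a single bond, and C5 is the ring methylene between C3 and C2. C9-C2 rises to a double bond, and the methyl group on C2 sits on a ring alkene carbon. Throughout this class one molecule becomes another; a reaction energy here is the product side's energy less the reactant side's, taken between the reactant and the product, each at its lowest located minimum; everything here is at B3LYP-D3(BJ)/def2-SVP in the gas phase, the geometries and harmonic frequencies too. In electronic energy the reaction energy is -43.5 kcal/mol, with zero-point energy -41.6 kcal/mol: this step's correction comes to +1.9 kcal/mol. Every vibration keeps some energy even at absolute zero, its zero-point energy; the number of molecules stays the same, so no free motion is traded for vibration: the correction comes from vibrations that have grown stiffer or softer. Taking every class together, over 14,077 computed steps in which one molecule becomes another, none larger than 26 non-hydrogen atoms, the median of the corrections is 0.0 kcal/mol and four in five fall between -0.9 kcal/mol and +1.8 kcal/mol; a step of an unknown class can go by its electronic reaction energy alone, give or take 1.8 kcal/mol. Narrowed to this class (99 counted steps) the median correction is +1.9 kcal/mol and four in five fall between +1.6 kcal/mol and +2.1 kcal/mol; the step told here stands inside that range. The reaction energy with zero-point energy of a further step of this class is estimated by its electronic reaction energy plus 1.9 kcal/mol, the margin being 0.3 kcal/mol (how far that range reaches from its median); such a margin covers the correction alone and says nothing of how accurate either reaction energy is. Here the rule by the count of molecules leaves -43.5 kcal/mol as it stands, and the calculation gives -41.6 kcal/mol: a gap of 1.9 kcal/mol, outside that rule's margin of 1.8 kcal/mol. The class's rule on this step: -43.5 kcal/mol plus 1.9 kcal/mol gives -41.6 kcal/mol, which is the computed value to the tenth; here the class's rule comes nearer. This step's electronic reaction energy is better taken from ωB97M-V/def2-TZVP, which on the same geometries gives -51.1 kcal/mol.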